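Start with what hangs on the four reacting atoms of `C/[N:3]=[C:8](\C)[C:9](O)=[C:2]=O`. N3 is an imine nitrogen carrying one methyl group. It is double-bonded to C8, which has a methyl group of its own. C8 is singly bonded to C9, and C9 bears a hydroxyl group. C9 is double-bonded to C2, the ketene carbon, whose only other neighbour is its oxygen. The chain therefore reads N3, C8, C9, C2, and its two ends are not yet joined.

In the product `C[N:3]1[C:2](=O)[C:9](O)=[C:8]1C` they are joined. N3-C2 forms, so a ring of four atoms closes. C9-C2 drops to a single bond. C9-C8 rises to a double bond. C8-N3 drops to a single bond. The oxygen on C2 ends up as the ring carbonyl, next to a nitrogen that keeps its methyl group. No bond is broken outright.

What would one say from the drawings alone? The forecaster reasoned that with one bond forming and none breaking there would be no intermediate and no shelf, so that the path should run smoothly through one transition state. The forecaster argued that the small unsaturated ring should make the product no bargain in energy, and that this should push the transition state toward the product side. It reasoned further that the methyl group on nitrogen would have to swing round for the lone pair to reach C2 (a mistake, since in the drawn E imine the lone pair already lies on the ketene side), and that this cost should be paid on the way up. On both counts the forecaster expected a barrier at the upper end of what it thought usual for closing small rings from conjugated chains.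

Now to the calculation, with two conventions set down. On the energies, what follows is electronic energy at B3LYP-D3(BJ)/def2-SVP in the gas phase wherever nothing else is named, with each barrier counted from the minimum at the reactant end of the path. On the bonding, bond orders are Wiberg bond orders in the IAO basis.

The thing to watch in this molecule is the gap between N3 and C2. Near the middle of the journey the calculation gives the following state of that gap: 51% into the stretch of the path in which the bonds change, the electronic energy at B3LYP-D3(BJ)/def2-SVP in the gas phase stands at 9.0 kcal/mol above the minimum at the reactant end of the path; N3-C2 is 1.97 Å long (bond order 0.45). Where is the top of the hill? The calculation finds that the transition state lies at 52% of the stretch of the path in which the bonds change. On that position: the blind forecast that the transition state would be late does not hold: judged by how far the bond changes have come, the transition state is central.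

The height of the hill comes next. The calculation gives a barrier of 9.1 kcal/mol in electronic energy above the minimum at the reactant end of the path at B3LYP-D3(BJ)/def2-SVP in the gas phase. A second energy on the same geometries gives a barrier of 10.7 kcal/mol in electronic energy above the minimum at the reactant end of the path at ωB97M-V/def2-TZVP//B3LYP-D3(BJ)/def2-SVP in the gas phase. As for the height, the blind forecast of 30.0 kcal/mol for the barrier in electronic energy above the minimum at the reactant end of the path at B3LYP-D3(BJ)/def2-SVP in the gas phase came out 20.9 kcal/mol too high.

Beyond the top, the question is where the new ring bond and the energy stand once the changes are all but done. At the product end of the stretch the calculation finds this: 99% into the stretch of the path in which the bonds change, the electronic energy at B3LYP-D3(BJ)/def2-SVP in the gas phase stands at -0.7 kcal/mol above the minimum at the reactant end of the path; N3-C2 is 1.49 Å long (bond order 0.93).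

That leaves the shape of the path as a whole, on which the blind forecast that the path would run in one stage holds: along the path the bonds change in one stage.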